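`C[C:4](=O)[O:2][N-:7][C:3](=[O:9])[C:1]1(C2CCC2)CC1`

I have to make C1-N7 and break C1-C3 and N7-O2, and this is the step as drawn: `C[C:4](=O)[O:2][N-:7][C:3](=[O:9])[C:1]1(C2CCC2)CC1>>C[C:4](=O)[O-:2].C1CC([C:1]2([N:7]=[C:3]=[O:9])CC2)C1`. As drawn, from left to right, this step is a Lossen rearrangement of an O-acyl hydroxamate anion to an isocyanate and a carboxylate ion.

Now I read the structure atom by atom. C1 is a carbon of a three-membered ring. It also carries a four-membered ring through a single bond, and it is bonded to the carbonyl carbon C3. C3 holds O9 as its carbonyl oxygen and is bonded to N7. N7 bears the negative charge as drawn and is bonded to O2. O2 is bonded to C4, the carbonyl carbon of the acetyl group. On the product side, C1 is bonded to N7, with both rings still attached. C3 is now bonded to N7 and O9 alone, so C3-N7 rises to a double bond. O2 stays on C4 and bears the negative charge of the carboxylate ion. That gives two species from one.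

I fix the terms for what comes. Unless something else is named, an energy here is an electronic energy at B3LYP-D3(BJ)/ma-def2-SVP (with p functions on hydrogen) in a conductor-like polarizable continuum model of water and a barrier is counted from the minimum at the reactant end of the path; the geometries were optimised in that medium too. The bond orders are of Wiberg's kind, in the IAO basis and the charges are IAO charges.

I begin the path at the three atoms C1, N7 and O2. The point at 1% of the stretch of the path in which the bonds change has an electronic energy at B3LYP-D3(BJ)/ma-def2-SVP (with p functions on hydrogen) in a conductor-like polarizable continuum model of water of 8.0 kcal/mol above the minimum at the reactant end of the path, with 2.35 Å for C1-N7 (bond order 0.03), 1.56 Å for C1-C3 (0.90), 1.62 Å for N7-O2 (0.80).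

How high does the path go? The calculation gives a barrier of 24.2 kcal/mol in electronic energy above the minimum at the reactant end of the path at B3LYP-D3(BJ)/ma-def2-SVP (with p functions on hydrogen) in a conductor-like polarizable continuum model of water. Beside it I set a barrier of 28.0 kcal/mol in electronic energy above the minimum at the reactant end of the path at ωB97M-V/def2-TZVP//B3LYP-D3(BJ)/ma-def2-SVP (with p functions on hydrogen) in a conductor-like polarizable continuum model of water. The path runs in one stage.

Where does the transition state lie? 38% of the stretch of the path in which the bonds change lies before the transition state. How far have the bond changes come there? Judged by how far the bond changes have come at the transition state, 46% on average (under 40% early, over 60% late), the transition state is central; the per cent of the stretch says where it lies on the way, which is another measure.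

N7 appears in two of the bonds I named: C1-N7 and N7-O2. C3 appears in the third, C1-C3. Do these bonds change together or one after the other? Along the path C1-N7 lags behind N7-O2, and along the path C1-C3 lags behind N7-O2. Where along the stretch does each bond make its change? N7-O2 has made half of its change by 27% of the stretch of the path in which the bonds change; C1-C3 has made half of its change by 47% of that stretch; C1-N7 has made half of its change by 51% of that stretch.

I return to C1, with C3 as its old partner and N7 as its new one. The point at 49% of the stretch of the path in which the bonds change has an electronic energy at B3LYP-D3(BJ)/ma-def2-SVP (with p functions on hydrogen) in a conductor-like polarizable continuum model of water of 20.6 kcal/mol above the minimum at the reactant end of the path, with 1.87 Å for C1-N7 (bond order 0.47), 1.75 Å for C1-C3 (0.44), 2.31 Å for N7-O2 (0.09). In the calculation, the path goes on beyond the point at 49% of that stretch: the energy there is still 57.9 kcal/mol above the minimum at the product end of the path. The computed step has a reaction energy of -37.3 kcal/mol in electronic energy between the minima at the two ends of the path at B3LYP-D3(BJ)/ma-def2-SVP (with p functions on hydrogen) in a conductor-like polarizable continuum model of water.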